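The forecaster had the two structures, the list of bonds that change, the level and the medium, and it had no number of the calculation. The step as drawn runs `CC(=O)O[C@@:2]1(C)[C:5](=O)[CH:1]=[C:9]1C>>CC(=O)O/[C:2](C)=[C:9](\C)[CH:1]=[C:5]=O`.

The step drawn here, read from left to right, is an electrocyclic ring opening of a cyclobutenone to a vinylketene.

Start with the drawing, as anyone at the bench would. The ring holds four atoms: C2, C5, C1 and C9. C5 is the carbonyl carbon. C2 is the quaternary carbon, with a methyl group and the acetoxy group on it, and C9 carries the second methyl group. C1 carries the one ring hydrogen. C5-C2 breaks. C5-C1 rises to a double bond and C9-C2 rises to a double bond, while C1-C9 drops to a single bond. The stereocentre at C2 is gone in the open chain, where the acetoxy group sits on a double bond and the chain ends in a ketene. The acetoxy group itself keeps all its bonds.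

The forecaster pictured a twist of the two ring ends as C5 would drift away from C2. It reasoned that the acetoxy group would rotate outward during that twist. It thought outward rotation would be the comfortable direction for the oxygen lone pair, and it expected that lone pair to ease the electron shortage developing at C2. The forecaster argued that the two methyl groups would also put some pressure on the ring. It concluded that the barrier should lie noticeably below that of a bare cyclobutenone. The breaking bond should be stretched a good way at the transition state, and it should still be partly intact in a single concerted motion. The forecaster judged that the transition state would sit midway between the two ends.

Now to the energies: the level is ωB97M-V/def2-TZVP//B3LYP-D3(BJ)/def2-SVP in the gas phase and the energies are given in electronic energy, unless something else is named; a barrier is counted from the minimum at the reactant end of the path. The saddle point between the ring and the open chain has a single imaginary frequency of 468i cm-1, and the path has a single stage. Opening the ring costs a barrier of 27.8 kcal/mol in electronic energy above the minimum at the reactant end of the path at ωB97M-V/def2-TZVP//B3LYP-D3(BJ)/def2-SVP in the gas phase. The blind forecast of 27.0 kcal/mol for the barrier in electronic energy above the minimum at the reactant end of the path at ωB97M-V/def2-TZVP//B3LYP-D3(BJ)/def2-SVP in the gas phase lies 0.8 kcal/mol under the calculated value and counts as a hit. Across the whole step, the calculation has a reaction energy in electronic energy between the minima at the two ends of the path at ωB97M-V/def2-TZVP//B3LYP-D3(BJ)/def2-SVP in the gas phase that comes to 1.5 kcal/mol.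

The breaking bond is the next thing to look at. The optimised ring has C5-C2 measuring 1.58 Å at the reactant end of the path, and the saddle point has C5-C2 measuring 2.12 Å at the transition state. The forecast of 2.12 Å for C5-C2 is exactly the calculated value and counts as a hit.

Next come the four changing bonds at the saddle point, and by bond order is meant the Wiberg bond order in the IAO basis, by charge the IAO charge, at B3LYP-D3(BJ)/def2-SVP. The bond on its way out stands at a bond order of 0.37 for C5-C2 at the transition state, and C5-C2 has covered 61% of the way to its product bond order. The other three bonds on the list show a bond order of 1.36 for C5-C1, a bond order of 1.29 for C9-C2 and a bond order of 1.36 for C1-C9. The blind forecast that the transition state would be central does not hold: this is a late transition state.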